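In `Cl[C:9]([CH:1]=[CH2:8])=[CH2:4].C=CC(=O)[CH:7]=[CH2:5]>>C=CC(=O)[C@@H:7]1[CH2:4][C:9](Cl)=[CH:1][CH2:8][CH2:5]1`, two bonds have to be made, C8-C5 and C4-C7, and no atom pair loses its bond outright: C9-C4, C8-C1 and C5-C7 each drop to a single bond, and C1-C9 rises to a double bond. One partner is a diene, a four-carbon chain whose methylene ends are C4 and C8; a chlorine atom sits on the inner carbon C9, next to C4, and the other inner carbon, C1, bears a hydrogen. The other partner is divinyl ketone, whose carbonyl carbon carries two vinyl groups. The vinyl group that reacts consists of C7, attached directly to the carbonyl carbon, and the methylene end C5. The product contains one new six-membered carbon ring. In it, C9 bears the chlorine and C7 bears a hydrogen and the carbonyl group with its remaining vinyl group, while C4, C8 and C5 are methylene carbons. At the transition state the reacting atoms form a ring of six atoms; the arrangement is endo and s-cis, with the oxygen of the carbonyl group on C7 on the same side of its bond to C7 as the double bond C5-C7.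

This reaction's class has a card (a summary in numbers, counted over reactions of one class), which rests on 32 reactions of our own computing; each is, as drawn, a Diels-Alder reaction; they all pair itaconic anhydride with a 1-substituted or 2-substituted open-chain diene, or a monosubstituted or 1,1-disubstituted alkene with a 2-substituted one; for each the path counted is the one that puts the dienophile's carbonyl group on its double bond endo (under the diene, towards its two inner carbons) and places the carbon that bears it 1,3 to the diene's substituted carbon on the new ring. All energies here are electronic, at ωB97M-V/def2-TZVP//B3LYP-D3(BJ)/def2-SVP in the gas phase, and a barrier is measured from the separated molecules. 17.0 kcal/mol is the card's median barrier, and 14.7 kcal/mol to 19.2 kcal/mol holds eight of ten of its barriers. With each member left out in turn, the median of the others misses its barrier by 1.8 kcal/mol on the mean and comes within two kcal/mol for 59% of them. For this reaction the estimate, the median of the other members, is 17.3 kcal/mol. This reaction's calculated barrier is 15.0 kcal/mol. Against the card's middle eight tenths this barrier lies inside the span. The estimate is 2.3 kcal/mol too high; this miss is larger than the card's mean error, 1.8 kcal/mol. Of the two forming bonds the card counts, in each reaction, the shorter and the longer; at the saddle point, the shorter forming bond (C8-C5 here) spans 2.03 Å to 2.13 Å over the card's middle eight tenths, is estimated at 2.09 Å and calculated at 2.06 Å; the longer forming bond (C4-C7 here) spans 2.41 Å to 2.57 Å over the card's middle eight tenths, is estimated at 2.48 Å and calculated at 2.53 Å.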